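What did the forecaster have in front of it? It had the structures, the bonds that change, the level and the medium. It had no number from the calculation. I begin where it began, with the drawing: `CCCC[N:4](C)C.[CH3:2][Br:6]>>CCCC[N+:4](C)(C)[CH3:2].[Br-:6]`. The step drawn here, read from left to right, is a Menshutkin reaction (an amine with an alkyl halide). Partner A is `CCCC[N:4](C)C`, which bears N4, and partner B is `[CH3:2][Br:6]`, which bears C2 and Br6.

I read the drawing before anything else. N4 bears a butyl chain and two methyl groups. C2 is a methyl carbon with Br6 on it. N4-C2 forms and C2-Br6 breaks. N4 ends with four carbon neighbours and a formal positive charge. Br6 leaves as an anion. That much is plain from the structures.

Now the forecaster's reasoning, in short. The forecaster reasoned that partner A was a good neutral nucleophile. It thought the butyl chain would add little beyond what a methyl group adds. The forecaster judged partner B to be the most open alkyl halide possible. It assumed that bromide was a good leaving group. The forecaster argued that the lone pair on N4 still had to reach a carbon carrying three hydrogens and a bromine. It inferred one figure for the barrier from these points.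

Then the forecaster pictured the transition state. The forecaster expected a near-planar methyl group there. C2-Br6 was expected to be stretched beyond its normal length and still unbroken. N4-C2 was expected to remain longer than in the product. The forecaster reasoned that the step was close to thermoneutral. It reasoned that charge had to be built all the same. It concluded that the transition state should sit in the middle. It guessed one value for each of the two lengths.

I stop retelling here and turn to the calculation. Energies are given in electronic energy at B3LYP-D3(BJ)/def2-TZVP//B3LYP-D3(BJ)/ma-def2-SVP (with p functions on hydrogen) in a conductor-like polarizable continuum model of acetonitrile, unless something else is named, and a barrier is counted from the separated molecules; the geometries were optimised in that medium too. The path runs in one stage. The transition state has a single imaginary frequency of 435i cm-1. N4-C2 makes up 57% of the stretching of the two forming and breaking bonds in the imaginary mode, and C2-Br6 makes up 43% of the stretching of the two forming and breaking bonds in the imaginary mode.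

Now I split the climb into its parts. The electronic distortion energy of partner B at B3LYP-D3(BJ)/ma-def2-SVP (with p functions on hydrogen) in a conductor-like polarizable continuum model of acetonitrile, 13.1 kcal/mol, is larger than that of partner A, 0.9 kcal/mol. Against these costs stands an electronic interaction energy of -10.0 kcal/mol between the two distorted partners at the transition state at B3LYP-D3(BJ)/ma-def2-SVP (with p functions on hydrogen) in a conductor-like polarizable continuum model of acetonitrile. The 0.9 kcal/mol of electronic energy to distort partner A, the 13.1 kcal/mol of electronic energy to distort partner B and the electronic interaction energy of -10.0 kcal/mol between them add up to the barrier of 4.0 kcal/mol in electronic energy above the separated molecules at B3LYP-D3(BJ)/ma-def2-SVP (with p functions on hydrogen) in a conductor-like polarizable continuum model of acetonitrile. The figure I carry forward is a barrier in electronic energy above the separated molecules at B3LYP-D3(BJ)/def2-TZVP//B3LYP-D3(BJ)/ma-def2-SVP (with p functions on hydrogen) in a conductor-like polarizable continuum model of acetonitrile that comes to 4.9 kcal/mol. The blind forecast of 20.0 kcal/mol for the barrier in electronic energy above the separated molecules at B3LYP-D3(BJ)/def2-TZVP//B3LYP-D3(BJ)/ma-def2-SVP (with p functions on hydrogen) in a conductor-like polarizable continuum model of acetonitrile came out 15.1 kcal/mol too high. For the whole step I note a reaction energy in electronic energy between the separate, relaxed molecules of the two sides at B3LYP-D3(BJ)/def2-TZVP//B3LYP-D3(BJ)/ma-def2-SVP (with p functions on hydrogen) in a conductor-like polarizable continuum model of acetonitrile that comes to -27.0 kcal/mol. At this level, and between the separate molecules, the step runs further downhill than the forecaster's guess of close to thermoneutral.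

Geometry is my next question. Now the forming bond. The optimised structures give N4-C2 measuring 1.50 Å at the product end of the path and N4-C2 measuring 2.26 Å at the transition state. The forecast of 2.10 Å for N4-C2 came out 0.16 Å too short. Now the bond to bromine. The path has C2-Br6 measuring 1.98 Å at the reactant end of the path and C2-Br6 measuring 2.31 Å at the transition state. The forecast of 2.45 Å for C2-Br6 came out 0.14 Å too long, which counts as a hit.

How far have the bonds come? By bond order is meant the Wiberg bond order in the IAO basis, by charge the IAO charge, at B3LYP-D3(BJ)/ma-def2-SVP (with p functions on hydrogen). The calculation has N4-C2 with a bond order of 0.28 at the transition state and C2-Br6 with a bond order of 0.62. At Br6 I read -0.15 e on Br6 at the reactant end of the path and -0.51 e on Br6 at the transition state. Partner A has given up 0.25 e of charge at the transition state, and partner B has taken up 0.25 e of charge at the transition state. N4-C2 has made 28% of its change in bond order at the transition state, and C2-Br6 has made 36% of its change in bond order. The two forming and breaking bonds have made 32% of their change in bond order on average, and the calculation adds a synchronicity of 0.88 at the transition state. The blind forecast that the transition state would be central does not hold: the transition state is early.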